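`COc1cccc(-c2cn[c:8]([N:4]=[N+:6]=[N-:2])[n:7]c2)c1`

A: Start at C8. It is the pyrimidine carbon between the two ring nitrogens, and it carries the azido group through N4. One of those two ring nitrogens is N7, bonded directly to C8.

B: What else hangs on the ring?

A: The ring carbon opposite C8 bears a phenyl ring, with a methoxy group meta to the link between the two rings. No bond that changes in this step touches that group.

B: And the azido chain itself?

A: It runs from N4 through N6 to N2, with a formal plus charge on N6 and a formal minus charge on N2. N2 is the terminal atom, and in the reactant as drawn it has no bond to the pyrimidine ring.

B: Write the step down.

A: As drawn, the step is `COc1cccc(-c2cn[c:8]([N:4]=[N+:6]=[N-:2])[n:7]c2)c1>>COc1cccc(-c2cn[c:8]3[n:4][n:6][n:2][n:7]3c2)c1`.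

B: Which new connection does the right-hand side hold?

A: N7-N2 forms. The atoms C8, N4, N6 and N2 already make a chain starting from N7, so the new bond N7-N2 closes a ring.

B: Does anything come apart?

A: Nothing does. One bond forms, none breaks, and every atom stays attached to the neighbours it had.

B: What size is the new ring?

A: The product has a five-membered ring of four nitrogens and one carbon, fused to the six-membered ring of the starting pyrimidine.

B: And the ring nitrogen that took up the new bond?

A: As drawn, N7 now has three ring bonds: to C8, to N2 and to its carbon neighbour in the old ring. The two rings share C8 and N7.

B: Each number in a solvent rests on single points at the gas-phase geometries, in electronic energy at B3LYP-D3(BJ)/def2-SVP, and is set against the gas phase; the barrier is counted from the minimum at the reactant end of the path; up to 0.5 kcal/mol counts as about the same.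

A: The calculation finds for this closure a barrier of 24.7 kcal/mol in the gas phase.

B: In the conductor-like model acetonitrile lowers the barrier by 1.9 kcal/mol and toluene lowers it by 1.0 kcal/mol.

A: In SMD acetonitrile lowers the barrier by 2.8 kcal/mol and toluene lowers it by 1.6 kcal/mol.

B: For acetonitrile SMD leaves the barrier 0.9 kcal/mol below the conductor-like model's, the larger of the two gaps between the models.

A: By charge is meant the IAO charge.

B: The labelled atoms are C8, the ring carbon bearing the azido group; N7, the ring nitrogen beside it; and N4, N6 and N2 of the azido chain: at them N7-N2 forms, C8-N4 gains double-bond character and N6-N2 loses bond order.

A: Signs aside, the labelled atoms bear 0.39 e less charge at the transition state than at the reactant end of the path.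

B: Of every 100 steps computed alike whose labelled atoms bear over 0.10 e less charge, signs aside, at the transition state, acetonitrile in the conductor-like model lowers the barrier in 31, leaves it about the same in 36 and raises it in 33: this step is one of the 31 with the lower barrier; in SMD acetonitrile lowers this step's barrier.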